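Look first at what the forecaster had on the desk: the two structures, the bonds that change, the level, the medium and the question asked. What it did not have was a single number from the calculation. You are in the same seat, so read the step as it stood there: `CC(=O)[CH:6]=[N+:4]=[N-:3].Clc1cccc(C[C:7]#[CH:9])c1>>CC(=O)[C@H:6]1[N:4]=[N:3][C:7](Cc2cccc(Cl)c2)=[CH:9]1`.

The step drawn here, read from left to right, is a 1,3-dipolar cycloaddition of a diazo compound to an alkyne.

Partner A is `CC(=O)[CH:6]=[N+:4]=[N-:3]`, which bears N3, N4 and C6, and partner B is `[CH:9]#[C:7]Cc1cccc(Cl)c1`, which bears C7 and C9.

What can you read off the drawing? C6 closes onto C9 and N3 closes onto C7, so two new bonds appear. C6-N4 drops to a single bond, and C7-C9 drops from a triple to a double bond. The acetyl group stays on C6 and the chlorobenzyl group stays on C7. The product is a five-membered ring.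

So what would you do with that, with no computer at hand? The forecaster reasoned that the acetyl group would withdraw electron density from the dipole and leave it a sluggish partner. It reasoned that the alkyne would be unactivated, with only a benzylic substituent on it. The forecaster expected the filled orbital of the dipole at C6 to reach toward the terminal carbon C9. It expected C6-C9 to be the tighter contact at the transition state and N3-C7 to trail it, and it guessed a distance for each. It argued that a stabilised dipole and an unactivated alkyne should pay for their meeting, and it guessed a figure for the climb from the complex. It reasoned that both distances would stay clear of their final single-bond values with the alkyne only partly bent, and it concluded that the transition state would be early.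

Now for the calculation, and start with what you can measure with a ruler. How close have the reacting atoms come at the saddle point? The optimised structure has a C6-C9 distance of 2.20 Å at the transition state. The forecast of 2.22 Å for C6-C9 came out 0.02 Å too long, which counts as a hit.

And the other new bond? At the same saddle point you find an N3-C7 distance of 2.27 Å. The forecast of 2.50 Å for N3-C7 came out 0.23 Å too long.

Where do these two contacts end up? The path closes with a C6-C9 distance of 1.49 Å at the product end of the path and an N3-C7 distance of 1.43 Å.

Distances are one measure of progress, and bond orders are another. By bond order is meant the Wiberg bond order in the IAO basis, by charge the IAO charge, at B3LYP-D3(BJ)/def2-SVP. The bond order of C6-C9 at the transition state, 0.32, and that of N3-C7, 0.28, are about the same. Among the bonds already present, the saddle point has a bond order of 1.26 for C6-N4 at the transition state, a bond order of 2.52 for C9-C7 and a bond order of 2.27 for N4-N3. How far have the forming bonds come? C6-C9 has covered 31% of the way to its product bond order, and N3-C7 has covered 25% of the way to its product bond order. On average the two forming bonds stand at 28% of their change in bond order. Along the path the bonds change in one stage. Turning to the position of the transition state on the path: the blind forecast that the transition state would be early holds: this is an early transition state.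

What about charge passing between the two molecules? Partner A has given up 0.04 e of charge at the transition state, and partner B has taken up 0.04 e of charge at the transition state. And the frontier orbitals of the separate partners? The gap from the HOMO of partner A to the LUMO of partner B at B3LYP-D3(BJ)/def2-SVP, 6.2 eV, is larger than the gap from the HOMO of partner B to the LUMO of partner A at B3LYP-D3(BJ)/def2-SVP, 4.6 eV.

That brings you to the energies, and you need to know how they are counted. The level is ωB97M-V/def2-TZVP//B3LYP-D3(BJ)/def2-SVP in the gas phase, the energies are given in enthalpy and a barrier is counted from the complex of the two partners, unless something else is named. What does it cost to bring each partner into its saddle-point shape? The electronic distortion energy of partner A at B3LYP-D3(BJ)/def2-SVP in the gas phase, 21.5 kcal/mol, is larger than that of partner B, 9.7 kcal/mol. Set that cost against what the partners gain from each other. The 21.5 kcal/mol of electronic energy to distort partner A, the 9.7 kcal/mol of electronic energy to distort partner B and the electronic interaction energy of -18.1 kcal/mol between them add up to the barrier of 13.1 kcal/mol in electronic energy above the separated molecules at B3LYP-D3(BJ)/def2-SVP in the gas phase.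

Beyond the saddle point lies the product, and the path as a whole comes with a reaction energy of -42.2 kcal/mol between the minima at the two ends of the path, in enthalpy at ωB97M-V/def2-TZVP//B3LYP-D3(BJ)/def2-SVP in the gas phase.

One question remains: how high is the climb from the complex? The calculation arrives at a barrier of 22.8 kcal/mol above the complex of the two partners, in enthalpy at ωB97M-V/def2-TZVP//B3LYP-D3(BJ)/def2-SVP in the gas phase. The blind forecast of 22.0 kcal/mol for the barrier in enthalpy above the complex of the two partners at ωB97M-V/def2-TZVP//B3LYP-D3(BJ)/def2-SVP in the gas phase came out 0.8 kcal/mol too low, which counts as a hit.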